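`CCC(=O)[C:7]1=[CH:5][S:3][C:4](C)(C)[CH:6]=[CH:8]1`

Reading the drawing first. Two methyl groups sit on C4, the saturated ring carbon, and C4 is bonded to S3 and to C6. The propanoyl group sits on C7, which is bonded to C5 and C8, and C5 carries one hydrogen and is bonded to S3. So the ring holds six atoms: S3, C5, C7, C8, C6 and C4, with C7-C5 and C6-C8 drawn double. The step: `CCC(=O)[C:7]1=[CH:5][S:3][C:4](C)(C)[CH:6]=[CH:8]1>>CCC(=O)/[C:7]([CH:5]=[S:3])=[CH:8]/[CH:6]=[C:4](C)C`.

As drawn, from left to right, this step is a six-electron ring opening of a 2H-thiopyran, in which the bond from sulfur to the saturated ring carbon breaks, to an open-chain thiocarbonyl compound with a cis middle double bond.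

Bookkeeping from the two structures: S3-C4 breaks, S3-C5 rises to a double bond, C4-C6 rises to a double bond, C8-C7 rises to a double bond, C6-C8 drops to a single bond and C7-C5 drops to a single bond. C5 ends up as the thiocarbonyl carbon, and C4 ends up as the dimethyl end of the chain.

The forecaster reasoned that the two methyl groups on C4 would stabilize the new alkene end and so lower both barrier and reaction energy. The forecaster thought the propanoyl group would give the product some further stabilization. It reasoned that a carbon-sulfur double bond is a poor trade for the single bond and the ring conjugation given up, so the open chain should lie uphill of the ring. A sulfur ring should also need real stretching of its soft carbon-sulfur bond before the electrons reorganize, and that should push the barrier up. The forecaster concluded that the reaction would be endothermic and that the methyl and acyl groups would keep the climb in check.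

So how high is the climb? Here the level is ωB97M-V/def2-TZVP//B3LYP-D3(BJ)/def2-SVP in the gas phase, energies are told in electronic energy and a barrier is measured from the reactant at its lowest located minimum, save where something else is named. The calculation finds a barrier that comes to 32.1 kcal/mol above the reactant at its lowest located minimum, in electronic energy at ωB97M-V/def2-TZVP//B3LYP-D3(BJ)/def2-SVP in the gas phase. The blind forecast of 27.0 kcal/mol for the barrier in electronic energy above the reactant at its lowest located minimum at ωB97M-V/def2-TZVP//B3LYP-D3(BJ)/def2-SVP in the gas phase lies 5.1 kcal/mol under the calculated value.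

Same saddle point, now a question of which energy gets quoted. Next on the ladder comes a barrier that comes to 30.8 kcal/mol above the reactant at its lowest located minimum, in electronic energy with zero-point energy at ωB97M-V/def2-TZVP//B3LYP-D3(BJ)/def2-SVP in the gas phase. Then comes a barrier that comes to 30.9 kcal/mol above the reactant at its lowest located minimum, in enthalpy at ωB97M-V/def2-TZVP//B3LYP-D3(BJ)/def2-SVP in the gas phase. Free energy brings a barrier that comes to 30.5 kcal/mol above the reactant at its lowest located minimum, in free energy (harmonic, 1 atm) at ωB97M-V/def2-TZVP//B3LYP-D3(BJ)/def2-SVP in the gas phase. Treating the low modes differently gives a barrier that comes to 30.5 kcal/mol above the reactant at its lowest located minimum, in free energy (low modes after Grimme, 1 atm) at ωB97M-V/def2-TZVP//B3LYP-D3(BJ)/def2-SVP in the gas phase.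

A standard state is the reference pressure or concentration to which a free energy is pinned, and for a dissolved species that reference is a fixed molar concentration. On that footing the harmonic treatment gives a barrier that comes to 30.5 kcal/mol above the reactant at its lowest located minimum, in free energy (harmonic, 1 M) at ωB97M-V/def2-TZVP//B3LYP-D3(BJ)/def2-SVP in the gas phase, and the low-mode treatment gives a barrier that comes to 30.5 kcal/mol above the reactant at its lowest located minimum, in free energy (low modes after Grimme, 1 M) at ωB97M-V/def2-TZVP//B3LYP-D3(BJ)/def2-SVP in the gas phase.

Now the geometries stay put and only the method changes. The barrier in electronic energy above the reactant at its lowest located minimum in the gas phase, always with the saddle point and the minima on both sides as optimised at B3LYP-D3(BJ)/def2-SVP, comes to 24.4 kcal/mol at B3LYP-D3(BJ)/def2-SVP, 30.4 kcal/mol at M06-2X/6-31G(d), 28.9 kcal/mol at PBE0-D3(BJ)/def2-SVP, 30.1 kcal/mol at ωB97X-D/def2-SVP and 32.1 kcal/mol at ωB97M-V/def2-TZVP. Counted against the geometry's own level, going from B3LYP-D3(BJ)/def2-SVP to M06-2X/6-31G(d)//B3LYP-D3(BJ)/def2-SVP, in electronic energy in the gas phase, raises the barrier, counted from the reactant at its lowest located minimum, by 6.0 kcal/mol. Likewise, going from B3LYP-D3(BJ)/def2-SVP to PBE0-D3(BJ)/def2-SVP//B3LYP-D3(BJ)/def2-SVP, in electronic energy in the gas phase, raises the barrier, counted from the reactant at its lowest located minimum, by 4.5 kcal/mol. And going from B3LYP-D3(BJ)/def2-SVP to ωB97X-D/def2-SVP//B3LYP-D3(BJ)/def2-SVP, in electronic energy in the gas phase, raises the barrier, counted from the reactant at its lowest located minimum, by 5.7 kcal/mol.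

Solvent comes last. At B3LYP-D3(BJ)/def2-SVP, in electronic energy, a conductor-like polarizable continuum model of acetonitrile in place of the gas phase lowers the barrier, counted from the reactant at its lowest located minimum, by 1.1 kcal/mol. For the other solvent, at B3LYP-D3(BJ)/def2-SVP, in electronic energy, a conductor-like polarizable continuum model of toluene in place of the gas phase moves the barrier, counted from the reactant at its lowest located minimum, by 0.5 kcal/mol: the two values count as about the same. With the second model, at B3LYP-D3(BJ)/def2-SVP, in electronic energy, the SMD (solvation model based on density) continuum model of toluene in place of the gas phase moves the barrier, counted from the reactant at its lowest located minimum, by 0.5 kcal/mol: the two values count as about the same.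

Now where the step leads. The path shows a reaction energy that comes to 26.6 kcal/mol between the minima at the two ends of the path, in electronic energy at ωB97M-V/def2-TZVP//B3LYP-D3(BJ)/def2-SVP in the gas phase. It also shows a reaction energy that comes to 21.1 kcal/mol between the minima at the two ends of the path, in electronic energy at B3LYP-D3(BJ)/def2-SVP in the gas phase. The step has a reaction energy that comes to 22.1 kcal/mol between the reactant and the product, each at its lowest located minimum, in electronic energy at ωB97M-V/def2-TZVP//B3LYP-D3(BJ)/def2-SVP in the gas phase. The blind forecast of 7.0 kcal/mol for the reaction energy in electronic energy between the reactant and the product, each at its lowest located minimum at ωB97M-V/def2-TZVP//B3LYP-D3(BJ)/def2-SVP in the gas phase lies 15.1 kcal/mol under the calculated value.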